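The step as drawn is `C/[N:5]=[C:7](C)/[CH:6]=[C:3](/c1ccccc1F)[CH3:1]>>C[NH:5]/[C:7](C)=[CH:6]\[C:3](c1ccccc1F)=[CH2:1]`. On the left, C1 is a methyl carbon, and it bears H1. C3 carries C1, a phenyl ring with a fluorine beside the point of attachment, and a double bond to C6. C6 bears one hydrogen and links to C7, which carries a methyl group and a double bond to N5. N5 has a methyl group of its own. On the right, the former H1 stands on N5 and C1 is a methylene end. H1-N5 forms and H1-C1 breaks. C1-C3 rises to a double bond, and so does C6-C7, while C3-C6 drops to a single bond and C7-N5 drops to a single bond.

As drawn, from left to right, this step is a [1,5] sigmatropic shift of hydrogen from a methyl group, cis to the imine carbon and facing the lone pair of nitrogen, to the nitrogen of a 1-azadiene, giving a dienamine.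

How high is the barrier to this change? How many different numbers can one saddle point carry, and what separates them? From which point on the path is the climb counted?

A convention is needed for the energies: unless the sentence names something else, read every energy as electronic energy at ωB97M-V/def2-TZVP on geometries from B3LYP-D3(BJ)/def2-SVP in the gas phase and every barrier as measured from the reactant at its lowest located minimum. For this saddle point the calculation gives a barrier that comes to 27.0 kcal/mol in electronic energy above the reactant at its lowest located minimum at ωB97M-V/def2-TZVP//B3LYP-D3(BJ)/def2-SVP in the gas phase.

The bare electronic energy is only the beginning of the series. Zero-point energy is the vibrational energy that a molecule retains even at absolute zero. With it included, the step has a barrier that comes to 24.5 kcal/mol in electronic energy with zero-point energy above the reactant at its lowest located minimum at ωB97M-V/def2-TZVP//B3LYP-D3(BJ)/def2-SVP in the gas phase. Enthalpy comes next, with a barrier that comes to 23.8 kcal/mol in enthalpy above the reactant at its lowest located minimum at ωB97M-V/def2-TZVP//B3LYP-D3(BJ)/def2-SVP in the gas phase. Free energy in the harmonic treatment brings a barrier that comes to 25.7 kcal/mol in free energy (harmonic, 1 atm) above the reactant at its lowest located minimum at ωB97M-V/def2-TZVP//B3LYP-D3(BJ)/def2-SVP in the gas phase. A separate treatment of the low modes yields a barrier that comes to 25.4 kcal/mol in free energy (low modes after Grimme, 1 atm) above the reactant at its lowest located minimum at ωB97M-V/def2-TZVP//B3LYP-D3(BJ)/def2-SVP in the gas phase.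

The standard state comes last. Under the molar standard state, the harmonic treatment yields a barrier that comes to 25.7 kcal/mol in free energy (harmonic, 1 M) above the reactant at its lowest located minimum at ωB97M-V/def2-TZVP//B3LYP-D3(BJ)/def2-SVP in the gas phase. The low-mode treatment, under that same standard state, yields a barrier that comes to 25.4 kcal/mol in free energy (low modes after Grimme, 1 M) above the reactant at its lowest located minimum at ωB97M-V/def2-TZVP//B3LYP-D3(BJ)/def2-SVP in the gas phase.

Each of these numbers belongs to the same saddle point, and each is counted from the zero named above. The path itself, however, begins at a minimum at its reactant end, and that minimum serves as a starting point of its own. Counted from there, the step has a barrier that comes to 26.1 kcal/mol in electronic energy above the minimum at the reactant end of the path at ωB97M-V/def2-TZVP//B3LYP-D3(BJ)/def2-SVP in the gas phase.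

Where does the step lead? The geometry level gives a reaction energy of 1.0 kcal/mol in electronic energy between the minima at the two ends of the path at B3LYP-D3(BJ)/def2-SVP in the gas phase. The path has a reaction energy of 1.3 kcal/mol in electronic energy between the minima at the two ends of the path at ωB97M-V/def2-TZVP//B3LYP-D3(BJ)/def2-SVP in the gas phase.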